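The question: what number is "the barrier" of the step `C[Si](C)(C)O/[CH:2]=[CH:3]/[CH2:7][SiH3:4]>>C[Si](C)(C)O[C@H:2]([CH:3]=[CH2:7])[SiH3:4]`, and on what choices does that number depend?

Begin with the drawn structures. In the reactant C2 carries the oxygen of a trimethylsilyloxy group and one hydrogen, and it is double-bonded to C3. C3 is joined to the methylene carbon C7, and C7 bears the silyl group Si4, which has three hydrogens on silicon. In the product the oxygen is still on C2, Si4 now stands on C2 as well, and C7 has become the terminal methylene of a double bond to C3. C2 therefore holds four different groups: hydrogen, oxygen, silicon and the vinyl carbon C3. Two bonds are drawn as changing at silicon: the Si4-C2 bond forms and the Si4-C7 bond breaks. In the same step the C7-C3 bond rises to a double bond and the C3-C2 bond drops to a single bond.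

The step drawn here, read from left to right, is a 1,3-silyl shift of an allylsilane.

Three things are open. How high does the saddle point of this step stand, and above which minimum? What happens to that height when the same structures are taken to other levels of theory? And where does the step end in energy?

For the height, energies are given in electronic energy at ωB97M-V/def2-TZVP//B3LYP-D3(BJ)/def2-SVP in the gas phase, unless something else is named, and a barrier is counted from the reactant at its lowest located minimum. On that count the step has a barrier of 53.7 kcal/mol in electronic energy above the reactant at its lowest located minimum at ωB97M-V/def2-TZVP//B3LYP-D3(BJ)/def2-SVP in the gas phase.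

The count can start elsewhere. The path of the step has a minimum of its own at the reactant end, and that minimum is a starting point in its own right. From there the calculation finds a barrier of 53.7 kcal/mol in electronic energy above the minimum at the reactant end of the path at ωB97M-V/def2-TZVP//B3LYP-D3(BJ)/def2-SVP in the gas phase.

Which value does each level of theory give for this one saddle point? Keeping the structures of the saddle point and of the minima on both sides as B3LYP-D3(BJ)/def2-SVP gave them, the barrier in electronic energy above the reactant at its lowest located minimum in the gas phase is 55.5 kcal/mol at B3LYP-D3(BJ)/def2-SVP, 53.8 kcal/mol at B3LYP-D3(BJ)/def2-TZVP, 54.0 kcal/mol at M06-2X/6-311+G(d,p), 54.3 kcal/mol at M06-2X/6-31G(d) and 53.7 kcal/mol at ωB97M-V/def2-TZVP.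

Each of these values can also be set against the level that produced the geometries. In the first comparison, going from B3LYP-D3(BJ)/def2-SVP to B3LYP-D3(BJ)/def2-TZVP//B3LYP-D3(BJ)/def2-SVP, in electronic energy in the gas phase, lowers the barrier, counted from the reactant at its lowest located minimum, by 1.7 kcal/mol. In the second, going from B3LYP-D3(BJ)/def2-SVP to M06-2X/6-311+G(d,p)//B3LYP-D3(BJ)/def2-SVP, in electronic energy in the gas phase, lowers the barrier, counted from the reactant at its lowest located minimum, by 1.5 kcal/mol. In the third, going from B3LYP-D3(BJ)/def2-SVP to M06-2X/6-31G(d)//B3LYP-D3(BJ)/def2-SVP, in electronic energy in the gas phase, lowers the barrier, counted from the reactant at its lowest located minimum, by 1.2 kcal/mol.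

Where does the step lead? The step has a reaction energy in electronic energy between the minima at the two ends of the path at ωB97M-V/def2-TZVP//B3LYP-D3(BJ)/def2-SVP in the gas phase that comes to 7.3 kcal/mol. The path shows a reaction energy in electronic energy between the minima at the two ends of the path at B3LYP-D3(BJ)/def2-SVP in the gas phase that comes to 8.2 kcal/mol.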